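How high is the barrier to turning the amide in each of these two molecules? We go to the drawings first: here is `O=S(c1ccc(-c2n(-c3ccc(cc3)Cl)n[c:3]([cH:7]2)[C:2](=[O:1])[N:4]([CH3:5])[CH:6]2CC(F)(F)C2)cc1)(=O)N`, molecule A, and here is `c1ccc2c(c[nH]c2c1N/C(N[C@H]1CCCCN(C1=O)CC(=O)N1CCCC1)=[C:13](\[C:10](=[O:12])[N:9]([CH3:11])[CH3:8])C#N)C`, molecule B. In each the step is a turn around the carbon-nitrogen bond in a tertiary amide. What is alike at the moving part we read at once: a carbonyl carbon bonded to an oxygen, to a nitrogen and to an unsaturated carbon, with a nitrogen that carries two carbon groups. What differs lies in those neighbours. In molecule A, N4 carries the methyl carbon C5 and C6 of a four-membered ring, whose opposite carbon bears two fluorines, and C2 sits on C3 of a five-membered aromatic ring with two adjacent nitrogens. In molecule B, N9 carries two methyl groups, C8 and C11, and C10 sits on C13, an alkene carbon that also bears a nitrile. The neural network potential OrbMol v2 provided the energies and geometries.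

We take molecule A first and follow the two groups on its nitrogen. C5 and C6 of molecule A trade places: C5 is on the side of O1 before the turn, C6 after the turn. At the transition state C5 and C6 of molecule A straddle the carbonyl plane and lean toward O1. The torsion angle O1-C2-N4-C5 of molecule A is about 10° before the turn, 64° at the saddle and about 165° after the turn. The torsion O1-C2-N4-C6 of molecule A goes from about -165° before the turn to -65° at the saddle point and to about -5° after the turn. Now we look along the axis itself. C2-N4 of molecule A reads 1.43 Å in the transition state, against 1.36 Å before the turn and 1.36 Å after the turn. The total of the bond angles around N4 of molecule A is 360° before the turn, about 335° in the transition structure and 359° after the turn. C2-C3 of molecule A is 1.49 Å before the turn, 1.48 Å in the transition state and 1.49 Å after the turn. The tilt about C2-C3, counted from flat, of molecule A is about 25° before the turn, about 5° in the transition structure and about 25° after the turn, and the group joined through C2-C3 of molecule A turns as well.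

Molecule B goes through the same checks on the board. Before the turn C8 of molecule B stands on the side of O12, and after the turn C11 does. At the transition state C8 and C11 of molecule B straddle the carbonyl plane and lean toward O12. The dihedral angle O12-C10-N9-C11 of molecule B moves from about 140° through 56° in the transition structure to about 0°. The torsion O12-C10-N9-C8 of molecule B moves from about -5° through -65° in the transition state to about -140°. C10-N9 of molecule B moves from 1.39 Å through 1.46 Å at the saddle point to 1.39 Å. The angle sum at N9 of molecule B goes from 351° before the turn to about 330° at the saddle and to 349° after the turn. C10-O12 of molecule B is 1.22 Å at all three points. Before the turn C10-C13 of molecule B is 1.48 Å, at the saddle point 1.45 Å, after the turn 1.49 Å. C13-C10 of molecule B turns as well on the way. The potential approximates ωB97M-V in def2-TZVPD. We now write the energies beside the geometries. Gas-phase electronic energy is meant, counted from the first minimum. We place a saddle point 15.9 kcal/mol above the start for molecule A and a saddle point 6.9 kcal/mol above the start for molecule B. Each barrier comes from one starting conformer only. Counted from the start, the final form of molecule A is 1.2 kcal/mol higher, and we read a return barrier of molecule A of 14.7 kcal/mol. The second minimum of molecule B sits 2.4 kcal/mol above the first, which leaves a return barrier of molecule B of 4.5 kcal/mol. A single saddle point was found for each molecule, and others may exist. We set the two climbs side by side on the board. The barrier of molecule A is 9.0 kcal/mol higher than that of molecule B. We keep the drawings in view: C2 sits on a ring carbon, C10 on an alkene carbon, N4 carries a ring, and N9 carries only methyl groups. These are different molecules, so a gap in barrier need not come from the axis alone.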